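Start with the groups on the drawing: `C[C:1]1=[CH:9][C:4](=O)[C@:3]1(C)c1ccco1>>C/[C:1]([CH:9]=[C:4]=O)=[C:3](\C)c1ccco1`. The step drawn here, read from left to right, is an electrocyclic ring opening of a cyclobutenone to a vinylketene. The reactant `C[C:1]1=[CH:9][C:4](=O)[C@:3]1(C)c1ccco1` is a four-membered carbon ring holding one ketone and one ring double bond. C3 is a quaternary carbon and the one stereocentre as drawn: it carries a methyl group and a furan ring, joined through the furan carbon next to the furan oxygen, and it is bonded to both C1 and C4 in the ring. Beside it, C4 is the ketone carbon, and C1 carries another methyl group. C9 stands between C1 and C4 and bears one hydrogen; C1 and C9 share the ring double bond. In the step, C4-C3 breaks and the ring opens. C4-C9 rises to a double bond, C1-C3 rises to a double bond, and C9-C1 drops to a single bond. The product `C/[C:1]([CH:9]=[C:4]=O)=[C:3](\C)c1ccco1` is an open chain: C4 now bears C9 and its oxygen alone, as a ketene carbon, and C3 has a double bond to C1 beside its methyl group and furan ring. Both barriers are electronic energies in the gas phase, counted from the minimum at the reactant end of the path, on geometries from B3LYP-D3(BJ)/def2-SVP. At B3LYP-D3(BJ)/def2-SVP this step's barrier is 25.9 kcal/mol, at B3LYP-D3(BJ)/def2-TZVP 24.4 kcal/mol: a move by -1.5 kcal/mol. Over 96 steps of the class, computed alike, that change has a median of -1.4 kcal/mol; its middle eight tenths run from -1.9 kcal/mol to -1.1 kcal/mol: this step lies inside that span. For a next step of this class computed alike, add the class's median to its barrier at B3LYP-D3(BJ)/def2-SVP and allow 0.5 kcal/mol either way for the barrier at B3LYP-D3(BJ)/def2-TZVP: eight of ten or more of the counted steps lay inside. This step's own barriers, 25.9 kcal/mol at B3LYP-D3(BJ)/def2-SVP and 24.4 kcal/mol at B3LYP-D3(BJ)/def2-TZVP, differ by 1.5 kcal/mol; the class's median added gives a sum of 24.5 kcal/mol, 0.1 kcal/mol away: within the allowance. This step is one of the 96 steps counted.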